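On seeing `C[C:8](=[O:9])O` and `C[C:1]#[C:4]N` side by side, the forecaster thought of a ring closure between the carbonyl group of the one and the triple bond of the other. The drawn structures show what must change. In the reactants C8 carries a methyl group, a hydroxyl group and the doubly bonded O9, while C1 carries a methyl group and C4 an amino group. In the product `C[C:1]1=[C:4](N)[O:9][C:8]1(C)O` these four atoms make up a ring of four. The new bonds are C8-C1 and O9-C4. C8-O9 drops to a single bond. The triple bond C4-C1 is drawn as a double bond in the product.

The forecaster reasoned that the amino group on C4 pushes electron density onto C1, so that C1 would be the nucleophilic end of the alkyne. It reasoned that C8 would be the electrophilic carbon of the acid. The forecaster therefore expected the carbon-carbon bond to be the more developed of the two new bonds at the saddle point. The carbon-oxygen bond was expected to be the longer one, because C4 would only be beginning to take up positive charge next to nitrogen. The forecaster argued that the loss of two multiple bonds and the closing of a small ring should place the transition state neither near the reactants nor near the product, and it guessed a central one. For the height of the barrier the forecaster held that the hydroxyl group on C8 donates into the carbonyl group and would make C8 a reluctant electrophile. The small ring was expected to add to the cost, and the forecaster assumed that some help from the hydroxyl group leaning toward the amino nitrogen might temper it.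

The geometry of the saddle point comes next: the calculation gives C8-C1 at 1.67 Å and O9-C4 at 2.26 Å at the transition state. For what follows, the bond orders are of Wiberg's kind, in the IAO basis and the charges are IAO charges, at B3LYP-D3(BJ)/def2-SVP on the data set's geometries. The calculation gives a bond order of 0.69 for C8-C1 at the transition state and a bond order of 0.11 for O9-C4. For the other two bonds of the ring it gives a bond order of 1.27 for C8-O9 and a bond order of 1.94 for C4-C1. On how much of its change each new bond has made: C8-C1 stands at 70% of its change in bond order, and O9-C4 stands at 11% of its change in bond order. Averaged over both, on average the two forming bonds stand at 40% of their change in bond order. The calculation also gives a synchronicity of 0.27 at the transition state. The charges on the carbonyl atoms are 0.49 e on C8 at the transition state and -0.72 e on O9. Those on the alkyne atoms are 0.24 e on C4 and -0.04 e on C1.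

The question of height needs a convention: the level is B3LYP-D3/TZVP in the gas phase and the energies are given in electronic energy, unless something else is named; a barrier is counted from the separate reactants, each as the data set optimised it on its own. The energies are the RGD1 data set's own, at B3LYP-D3/TZVP; the set assigned the saddle point to this reaction with a trained classifier and reports no path followed from it at a DFT level; bond orders and charges are ours, at B3LYP-D3(BJ)/def2-SVP on the data set's geometries. The calculation gives a 40.6 kcal/mol barrier in electronic energy at B3LYP-D3/TZVP in the gas phase (above the separate reactants, each as the data set optimised it on its own). Between the two sides it gives a reaction energy of -7.0 kcal/mol in electronic energy at B3LYP-D3/TZVP in the gas phase (between the molecules of the two sides, each as the data set optimised it on its own). For the back reaction it gives a 47.6 kcal/mol reverse barrier in electronic energy at B3LYP-D3/TZVP in the gas phase (above the product as the data set optimised it on its own).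

The verdicts can now be set down item by item. On the carbon-carbon distance: the blind forecast of 2.05 Å for C8-C1 at the transition state came out 0.38 Å too long. On the carbon-oxygen distance: the forecast of 2.35 Å for O9-C4 came out 0.09 Å too long, which counts as a hit. On the character of the saddle point: the blind forecast that the transition state would be central holds: this is a central transition state. On the height: the blind forecast of 28.0 kcal/mol for the barrier in electronic energy at B3LYP-D3/TZVP in the gas phase (above the separate reactants, each as the data set optimised it on its own) came out 12.6 kcal/mol too low.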